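`F[C:1]([CH:4]=[CH2:3])=[CH2:5].COC(=O)[CH:8]=[CH2:7]`

Two carbon-carbon bonds have to be made, C3-C7 and C5-C8; none has to be broken outright. The diene `F[C:1]([CH:4]=[CH2:3])=[CH2:5]` carries its fluorine on C1, an inner carbon of the four-carbon chain that runs from C3 through C4 and C1 to C5. The alkene `COC(=O)[CH:8]=[CH2:7]` carries a methyl ester group on C8, while C7 is an unsubstituted methylene end. When C3-C7 forms and C5-C8 forms, C3-C4 drops to a single bond, C1-C5 drops to a single bond and C7-C8 drops to a single bond, whereas C4-C1 rises to a double bond. The product `COC(=O)[C@@H:8]1[CH2:5][C:1](F)=[CH:4][CH2:3][CH2:7]1` is a cyclohexene in which the fluorine stays on the ring double bond and the ester group sits on C8, a stereocentre joined to C1 through the methylene C5.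

At the saddle point the reacting atoms form a ring of six atoms, with the diene s-cis and the approach endo. This saddle point and the minima on both sides were optimised at B3LYP-D3(BJ)/def2-SVP in the gas phase; each further level enters as a single point on those optimised structures.

How high does the saddle point lie above the two separate molecules, and how much does that number depend on the level that is named with it? A convention is needed for what comes next: unless something else is named, an energy here is an electronic energy at B3LYP-D3(BJ)/def2-SVP in the gas phase, and a barrier is counted from the separated molecules. For the cycloaddition itself, with the saddle point and the minima on both sides kept as optimised at B3LYP-D3(BJ)/def2-SVP, the barrier in electronic energy above the separated molecules in the gas phase comes to 11.2 kcal/mol at B3LYP-D3(BJ)/def2-SVP, 15.5 kcal/mol at B3LYP-D3(BJ)/def2-TZVP and 12.5 kcal/mol at PBE0-D3(BJ)/def2-TZVP.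

The energy set free by closing the ring is the next question. At the geometry's own level the calculation finds a reaction energy of -46.6 kcal/mol in electronic energy between the separate, relaxed molecules of the two sides at B3LYP-D3(BJ)/def2-SVP in the gas phase.

The single points come next, one level at a time. For the ring closure the optimised structures yield a reaction energy of -38.4 kcal/mol in electronic energy between the separate, relaxed molecules of the two sides at B3LYP-D3(BJ)/def2-TZVP//B3LYP-D3(BJ)/def2-SVP in the gas phase. As for the barrier, set against B3LYP-D3(BJ)/def2-SVP, B3LYP-D3(BJ)/def2-TZVP//B3LYP-D3(BJ)/def2-SVP raises the barrier, counted from the separated molecules, by 4.4 kcal/mol, both in electronic energy in the gas phase.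

One set of single points remains. For the ring closure it returns a reaction energy of -50.3 kcal/mol in electronic energy between the separate, relaxed molecules of the two sides at PBE0-D3(BJ)/def2-TZVP//B3LYP-D3(BJ)/def2-SVP in the gas phase. For the saddle point, set against B3LYP-D3(BJ)/def2-SVP, PBE0-D3(BJ)/def2-TZVP//B3LYP-D3(BJ)/def2-SVP raises the barrier, counted from the separated molecules, by 1.3 kcal/mol, both in electronic energy in the gas phase.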